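In the reaction `N#CC[C:2](CC#N)=[S+:8][O-:7].CC(=O)[C:5]#[CH:9]>>CC(=O)[C:5]1=[CH:9][O:7][S:8][C:2]1(CC#N)CC#N`, two cyanomethyl groups sit on C2 and an acetyl group sits on C5, the two carbons that become joined. The step drawn here, read from left to right, is a 1,3-dipolar cycloaddition of a sulfine (a thiocarbonyl oxide) to an alkyne. The sulfine `N#CC[C:2](CC#N)=[S+:8][O-:7]` contributes a chain of three reacting atoms: C2, S8 and O7. C2 carries no hydrogen; its neighbours are the two cyanomethyl groups, each a methylene unit ending in a cyano group, and S8, to which it is drawn with a double bond. S8 bears a formal positive charge and O7, attached to S8 alone, a formal negative charge, and the molecule carries no net charge. The alkyne `[CH:9]#[C:5]C(C)=O` contributes the two other reacting atoms. C5 and C9 are joined by a triple bond; the carbonyl carbon of the acetyl group is attached directly to C5, and C9 bears one hydrogen. The cyano groups and the acetyl carbonyl group are drawn the same on both sides of the arrow. Two bonds form: C2-C5 joins the sulfine carbon to the alkyne carbon with the acetyl group, and O7-C9 joins the sulfine oxygen to the alkyne carbon with the hydrogen. C2-S8 drops to a single bond, and C5-C9 drops from a triple to a double bond. At the saddle point the reacting atoms C2, S8, O7, C9 and C5 form a ring of five atoms. The product `CC(=O)[C:5]1=[CH:9][O:7][S:8][C:2]1(CC#N)CC#N` is an uncharged five-membered ring containing adjacent sulfur and oxygen atoms. In it, C2 has four single bonds, to S8, to C5 and to both cyanomethyl groups, and C9 now bears O7 and its hydrogen. Both barriers are electronic energies in the gas phase, counted from the separated molecules, on geometries from B3LYP-D3(BJ)/def2-SVP. This step's barrier is 3.3 kcal/mol at B3LYP-D3(BJ)/def2-SVP and 12.8 kcal/mol at B3LYP-D3(BJ)/def2-TZVP: it moves by +9.5 kcal/mol. For that change the class's median is +8.2 kcal/mol over 511 steps computed alike; eight of ten lie between +6.9 kcal/mol and +9.8 kcal/mol; this step lies inside that span. What to allow for on a next step of this class computed alike: 1.6 kcal/mol around the barrier at B3LYP-D3(BJ)/def2-SVP with the class's median added, as in eight of ten or more of these steps. For this step too the sum came within the allowance: 11.5 kcal/mol, 1.3 kcal/mol from its barrier at B3LYP-D3(BJ)/def2-TZVP.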